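Notes to self on one step. The forecaster saw the structures, the bonds that change, the level, the medium and what was asked, and it saw no number of the calculation. The step as drawn: `COC(=O)[C:1](=[CH2:2])[CH2:9][CH2:4][C:6](C(=O)OC)=[CH2:7]>>COC(=O)[C:1]([CH2:2][CH2:7][C:6](C(=O)OC)=[CH2:4])=[CH2:9]`. As drawn, from left to right, this step is a Cope rearrangement. The molecules on the two sides of this step are the same, though atoms have changed places: the step is degenerate.

Reading the drawing on the left: C1 carries one ester group and C6 the other. C1 is doubly bonded to the methylene end C2, and C6 is doubly bonded to the methylene end C7. C9 and C4 are the two methylene carbons of the chain between C1 and C6. C2-C7 forms and C9-C4 breaks. C1-C9 rises to a double bond and C4-C6 rises to a double bond, while C2-C1 drops to a single bond and C6-C7 drops to a single bond. The six atoms of the ring at the transition state, C1, C9, C4, C6, C7 and C2, lie roughly as in the boat form of cyclohexane, not as in its chair form.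

The forecaster reasoned that the same molecule at both ends would give a central transition state at the midpoint of the path, with the two partial bonds equal in length. It reasoned that C1 and C6 would be the positions where radical or anionic character built up in the ring. The forecaster expected a conjugating ester group at each of these positions to stabilise that character. That stabilisation should pull the two partial bonds tight and should lower the barrier relative to the unsubstituted parent. The forecaster thought the boat would bring C1 and C6 face to face and cost energy relative to a chair. It also expected the boat to lean the fragments apart a little, and that should lengthen the partial bonds. The forecaster concluded that the barrier and the shared length of the two partial bonds should come from a balance of ester gain against boat penalty.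

Now the calculation, one question at a time. What sort of saddle point is this? The optimised structure has a single imaginary frequency of 510i cm-1, and the path runs in one stage. C2-C7 makes up 50% of the stretching of the two forming and breaking bonds in the imaginary mode, and C9-C4 makes up 50% of the stretching of the two forming and breaking bonds in the imaginary mode.

Next, the bond that breaks. It starts from a C9-C4 distance of 1.55 Å at the reactant end of the path and reaches a C9-C4 distance of 2.12 Å at the transition state. The forecast of 1.82 Å for C9-C4 came out 0.30 Å too short.

Then the bond that forms, read from the other side. The product end of the path holds a C2-C7 distance of 1.55 Å at the product end of the path. Back at the saddle point, the structure has a C2-C7 distance of 2.12 Å at the transition state. The forecast of 1.82 Å for C2-C7 came out 0.30 Å too short.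

How far has each bond come? The charges are IAO charges and the bond orders are of Wiberg's kind, in the IAO basis, at B3LYP-D3(BJ)/def2-SVP. The two partial bonds stand with a C2-C7 bond order of 0.46 at the transition state and a C9-C4 bond order of 0.46. Around the ring sit a C1-C9 bond order of 1.40 and a C4-C6 bond order of 1.39. The remaining pair has a C2-C1 bond order of 1.39 and a C6-C7 bond order of 1.40. C2-C7 has covered 47% of the way to its product bond order, and C9-C4 has covered 53% of the way to its product bond order. On average the two forming and breaking bonds stand at 50% of their change in bond order, and the calculation assigns a synchronicity of 0.94 at the transition state. The blind forecast that the transition state would be central holds: the transition state is central.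

Energy comes at the end of these notes. What follows is electronic energy at ωB97M-V/def2-TZVP on geometries from B3LYP-D3(BJ)/def2-SVP in the gas phase, with each barrier counted from the minimum at the reactant end of the path, wherever nothing else is named. The two ends of the path stand apart by a reaction energy of 0.0 kcal/mol between the minima at the two ends of the path, in electronic energy at ωB97M-V/def2-TZVP//B3LYP-D3(BJ)/def2-SVP in the gas phase. The climb to the saddle point comes out as a barrier that comes to 41.6 kcal/mol above the minimum at the reactant end of the path, in electronic energy at ωB97M-V/def2-TZVP//B3LYP-D3(BJ)/def2-SVP in the gas phase. The blind forecast of 30.0 kcal/mol for the barrier in electronic energy above the minimum at the reactant end of the path at ωB97M-V/def2-TZVP//B3LYP-D3(BJ)/def2-SVP in the gas phase came out 11.6 kcal/mol too low.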